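`CC(C)/[CH:1]=[S+:7]/[O-:8].C[C:2](c1ncco1)=[CH2:6]>>CC(C)[C@H:1]1[S:7][O:8][C@@:2](C)(c2ncco2)[CH2:6]1`

`CC(C)/[CH:1]=[S+:7]/[O-:8].CC[C:2](C)=[CH2:6]>>CC[C@@:2]1(C)[O:8][S:7][C@@H:1](C(C)C)[CH2:6]1`

The pair shown is made of two reactions of a single class: from left to right as drawn, a 1,3-dipolar cycloaddition of a sulfine (a thiocarbonyl oxide) to an alkene each time.

The oxazol-2-yl member and the ethyl member start from the same sulfine, with an isopropyl group and a hydrogen on C1, a positive charge on S7 and a negative charge on O8. Its partner on the left-hand side is in each case an alkene with a methyl group on C2 and a methylene end at C6. On the right-hand side of each reaction stands a single molecule, a saturated five-membered ring that runs C1, S7, O8, C2, C6 and back to C1. That ring has two bonds the left-hand side lacks: C1-C6 forms and O8-C2 forms. C1-S7 drops to a single bond, C6-C2 drops to a single bond, and the charges on S7 and O8 are gone. The one group that is changed is the remaining substituent on C2: an oxazol-2-yl group in the oxazol-2-yl member, an ethyl group in the ethyl member. On both sides it stands directly on C2, an atom whose bonds change. At left that atom is an alkene carbon; at right it is the ring carbon bonded to O8 and C6. The oxazole ring is attached through its carbon between nitrogen and oxygen, the ethyl group through its methylene carbon.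

In the solvent model no structure is relaxed again: reactants and products stand as optimised in the gas phase; only the medium changes; the reaction energies stay electronic and at B3LYP-D3(BJ)/def2-SVP; one definition serves both members: right-hand side less left-hand side, taken between the separate, relaxed molecules of the two sides; lower means further towards the negative; at 1.0 kcal/mol or less apart, two reaction energies are too close to call.

Taken in the gas phase, the reaction energy is -41.6 kcal/mol in the oxazol-2-yl member's case and -46.6 kcal/mol in the ethyl member's: the ethyl member is lower in reaction energy by 5.0 kcal/mol.

In a conductor-like polarizable continuum model of acetonitrile, -37.7 kcal/mol is computed as the reaction energy of the oxazol-2-yl member, -43.6 kcal/mol as that of the ethyl member: a difference of 5.9 kcal/mol, and the ethyl member lies lower.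

The ethyl member's reaction energy less the oxazol-2-yl member's equals the energy of an exchange on paper, in which the ethyl member's reaction runs forwards and the oxazol-2-yl member's backwards.

Between the gas phase and the conductor-like model of acetonitrile the shifts in reaction energy are +3.9 kcal/mol for the oxazol-2-yl member, +3.0 kcal/mol for the ethyl member; the difference reads -5.0 kcal/mol in the gas phase and -5.9 kcal/mol in the conductor-like model of acetonitrile and so changes by 0.9 kcal/mol.

For 480 pairs from 376 reactions of the class, one reaction energy shifts by 3.4 kcal/mol and a pair's difference by 0.6 kcal/mol (median sizes); in eight pairs out of ten the difference changes by 1.1 kcal/mol at most; 374 pairs can be ranked in the gas phase, and in the conductor-like model of acetonitrile the ranking is unchanged in 338, reversed in none and lost, as too close, in 36; this pair was itself counted.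

For one more pair from the class, the difference in the conductor-like model of acetonitrile can be put equal to the one in the gas phase, a rule that is off by 1.1 kcal/mol or less eight times out of ten; the ranking is kept in 338 of 374 ranked pairs; single reaction energies are shifted at least twice as much, 3.4 kcal/mol against 0.6 kcal/mol in the median; the counts compare one setting with the other and give no verdict on the continuum model.

This pair: a change of 0.9 kcal/mol in the difference, within the 1.1 kcal/mol that covers eight pairs in ten; in the gas phase as in the conductor-like model of acetonitrile, the lower reaction energy belongs to the ethyl member.

How often such an estimate holds was counted on some computed cases of the class; for further cases it may hold less often.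

A basis as small as def2-SVP describes oxidised sulfur poorly. With the geometries unchanged, a better level, ωB97M-V/def2-TZVP, gives gas-phase reaction energies of -33.9 kcal/mol for the oxazol-2-yl member and -38.2 kcal/mol for the ethyl member.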